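The bonds that have to be made and broken stand in the labelled reaction `CC[C:7](C)=[C:3]=O.FC(F)[CH:2]=[O:9]>>CC[C@@:7]1(C)[C:3](=O)[O:9][C@H:2]1C(F)F`.

The step drawn here, read from left to right, is a [2+2] cycloaddition of a ketene with a carbonyl compound to a beta-lactone.

What does the ketene bring? The molecule is `CC[C:7](C)=[C:3]=O`. C7 bears an ethyl group and a methyl group and is joined to C3 by a double bond. C3 carries no further substituent: it holds one double bond to C7 and a second double bond to an oxygen atom that has no label. It is the middle atom of a run of two double bonds.

What does the other partner bring? This molecule is difluoroacetaldehyde, `FC(F)[CH:2]=[O:9]`. C2 bears one hydrogen and a difluoromethyl group, and it is joined to O9 by a double bond. O9 carries nothing else.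

Which bonds are new? Two bonds form, and each links an atom of the ketene to an atom of the aldehyde. C7-C2 forms between two carbon atoms. C3-O9 forms between the ketene's carbonyl carbon and the aldehyde oxygen.

What becomes of the double bonds already present? C7-C3 drops to a single bond, and C2-O9 drops to a single bond. As drawn, neither pair of atoms comes apart. The double bond from C3 to its unlabelled oxygen stands unchanged on both sides of the arrow.

What is new in the product? It has a four-membered ring of C7, C3, O9 and C2. C3 is now a ring carbonyl carbon, bonded to O9. C7 is a quaternary carbon with its ethyl and methyl groups, and C2 bears its hydrogen and difluoromethyl group beside O9. C7 and C2 are both drawn as stereocentres.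

B3LYP-D3(BJ)/def2-SVP, gas phase, for energies, geometries and harmonic frequencies alike; in this class two molecules meet at the saddle point, and both barriers count from the separated molecules. The energy that vibrations keep at absolute zero, the zero-point energy, differs between starting point and saddle point: that difference is added. In electronic energy 18.3 kcal/mol, with zero-point energy 19.7 kcal/mol: this reaction's correction comes to +1.4 kcal/mol. 380 reactions of the class are counted: their median correction is +1.6 kcal/mol, and four of five run from +1.2 kcal/mol to +1.9 kcal/mol. A margin of 0.4 kcal/mol around the electronic barrier plus 1.6 kcal/mol took in at least four in five of these reactions: keep it for a further reaction. For this reaction the sum is 19.9 kcal/mol, the computed barrier 19.7 kcal/mol: a gap of 0.2 kcal/mol, inside the margin.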